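`c1ccc([CH:2]=[N+:3]=[N-:4])cc1.COC(=O)OC[C:9]#[CH:6]`

We start with the ring, five atoms drawn in a circle on the board: C2, N3, N4, C9 and C6. The changes we want to follow run around that ring. Three of its atoms come from one partner, as the chain C2, N3, N4, and two from the other, C6 and C9.

Here is the step as drawn: `c1ccc([CH:2]=[N+:3]=[N-:4])cc1.COC(=O)OC[C:9]#[CH:6]>>COC(=O)OC[C:9]1=[CH:6][C@@H:2](c2ccccc2)[N:3]=[N:4]1`.

The step drawn here, read from left to right, is a 1,3-dipolar cycloaddition of a diazo compound to an alkyne.

Let us read the left side. C2 carries the phenyl ring and one hydrogen, and it is joined to N3, which is joined to the terminal N4. N3 bears the formal positive charge and N4 the formal negative charge. In the other partner, C6 is the alkyne carbon with the hydrogen, and C9 is the alkyne carbon that carries the methylene group, which leads through an oxygen to the methyl carbonate.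

On the right side the ring is closed. Two new bonds close it: C2-C6 forms and N4-C9 forms. C2-N3 drops to a single bond. C6-C9 stands as a triple bond on the left and as a double bond on the right. The drawn ring carries no formal charges.

We have two things to ask of the calculation: the height of the climb and the place of the transition state on the way. The setting, unless another is named: electronic energy, B3LYP-D3(BJ)/def2-SVP, the gas phase, with a barrier measured from the complex of the two partners. Bond orders are Wiberg bond orders in the IAO basis.

Now we walk the path from the reactant end. Our eyes stay on the pair C2 and C6 and the pair N4 and C9. On the climb, the point at 26% of the stretch of the path in which the bonds change has an electronic energy at B3LYP-D3(BJ)/def2-SVP in the gas phase of 18.3 kcal/mol above the complex of the two partners, with 2.27 Å for C2-C6 (bond order 0.24), 2.39 Å for N4-C9 (0.18).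

Where does the transition state lie? The transition state is reached at 31% of the stretch of the path in which the bonds change.

How high is it? The climb comes out as an 18.6 kcal/mol barrier at B3LYP-D3(BJ)/def2-SVP in the gas phase, in electronic energy, above the complex of the two partners. Beside it stands a 19.3 kcal/mol barrier at ωB97M-V/def2-TZVP//B3LYP-D3(BJ)/def2-SVP in the gas phase, in electronic energy, above the complex of the two partners.

How far have the two forming bonds come at that saddle point? At the transition state the two forming bonds stand, on average, at 26% of their change in bond order; under 40% counts as early and over 60% as late, so it is early; the per cent of the stretch measures something else, the place on the way. The path has a single stage.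

We stay with C2 and C6, and with N4 and C9. Next on the path, the point at 73% of the stretch of the path in which the bonds change has an electronic energy at B3LYP-D3(BJ)/def2-SVP in the gas phase of 9.8 kcal/mol below the complex of the two partners, with 1.67 Å for C2-C6 (bond order 0.89), 1.91 Å for N4-C9 (0.73).

At 73% of that stretch the path is not yet at its end: the energy there lies 34.4 kcal/mol above the minimum at the product end of the path. The calculation gives a reaction energy of -44.2 kcal/mol at B3LYP-D3(BJ)/def2-SVP in the gas phase, in electronic energy, between the minima at the two ends of the path.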